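Bonds to track in `O=[c:9]1[o:6][c:2](-c2ccc(-c3ccc(F)cc3)s2)[n:1][s:4]1>>O=[C:9]=[O:6].Fc1ccc(-c2ccc([C:2]#[N+:1][S-:4])s2)cc1`: C2-O6 breaks and S4-C9 breaks, and those two are the only bonds lost. C2-N1 rises to a triple bond and C9-O6 rises to a double bond. Left side, one molecule, `O=[c:9]1[o:6][c:2](-c2ccc(-c3ccc(F)cc3)s2)[n:1][s:4]1`: a five-membered ring running C9, O6, C2, N1, S4 and back to C9, with a carbonyl oxygen outside the ring on C9. Right side, two molecules: `O=C=O` and `Fc1ccc(-c2ccc(C#[N+][S-])s2)cc1`. As drawn, from left to right, this step is a loss of carbon dioxide from a 1,3,4-oxathiazol-2-one to a nitrile sulfide.

Now the atoms one at a time, so I can redraw this from memory. C9 is the carbonyl carbon, and its two ring neighbours are O6 and S4. O6 bridges C9 and C2. C2 is the ring carbon bonded to N1, and a line drawing of the ring puts a double bond between these two atoms. S4 closes the ring, bonded to N1 on one side and to C9 on the other.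

Cutting C2-O6 and S4-C9 opens the ring at two places and splits it into two pieces. One piece is C9 with O6 and the carbonyl oxygen, which is carbon dioxide. The other piece is the chain C2, N1, S4, still carrying the whole aryl part on C2. The reactant as drawn has no formal charges. The nitrile sulfide as drawn has a plus on N1 and a minus on S4, and its C2-N1 link is a triple bond.

What sits on the reacting atoms: C2 bears the only substituent of the ring, a thiophene joined through one of the two carbons next to the thiophene sulfur. The other carbon next to that sulfur carries a fluorophenyl group, with the fluorine para to the link between the two rings. N1, S4 and O6 bear no substituent, and C9 bears only its carbonyl oxygen. The thiophene and the fluorophenyl group appear unchanged on the right side of the equation, so all the bookkeeping stays within the five ring atoms.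

Energies are electronic, at B3LYP-D3(BJ)/def2-SVP in the gas phase, counted from the minimum at the reactant end of the path; how far a bond has come means the share made of its change in Wiberg bond order between the path's two ends. The step has a barrier of 33.8 kcal/mol and a reaction energy of +7.8 kcal/mol. The saddle point has C2-O6 at 2.04 Å (bond order 0.27) and S4-C9 at 2.20 Å (bond order 0.52). There the two breaking bonds have come 62% of their way on the mean; in its class, 44 steps computed alike, the median is 62% and eight of ten lie between 61% and 63%: this step lies at that median. Of these steps the half with a reaction energy of +8.6 kcal/mol or under has its saddle points at a median of 62%, the other half at 62%: within a point of each other: in this class the two halves do not part; this step is of the less uphill half. Over 87 classes computed alike the classes' saddle points lie at a median of 27% in the most downhill third of the classes, by their median reaction energies (-107.9 kcal/mol to -31.5 kcal/mol), of 39% in the middle third and of 51% in the third at the uphill end (-9.5 kcal/mol to +39.7 kcal/mol); this step's class, at +8.6 kcal/mol, stands in the last third; for related steps textbooks know this direction, the more downhill the earlier the saddle point, as the Hammond postulate. Of every 100 steps of this step's class 100 have the bond in C2-O6's place further along at the saddle point, 0 the one in S4-C9's place, and in 0 the two are level or no call can be made; in this step C2-O6 is the further along. On a next step of this step's class allow for one point to either side of the class's median: eight of ten or more of its steps lie within that. With the geometries unchanged, a better level, ωB97M-V/def2-TZVP, gives this step a barrier of 42.1 kcal/mol and a reaction energy of +17.9 kcal/mol. At ωB97M-V/def2-TZVP the median reaction energy for this step's class would be about +18 kcal/mol in place of +8.6 kcal/mol.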